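Start with what the drawings show, and ask what they can settle. The nitrone `COC(=O)C[N+:5](=[CH2:8])[O-:7]` has a methylene end at C8, with two hydrogens on that carbon. Its other end is O7. Between them stands N5, and N5 carries the one substituent of the molecule: a single methylene carbon leading to a methyl ester. Cyclopropene, `C1[CH:9]=[CH:3]1`, brings C9 and C3, joined by a double bond inside a three-membered ring. The third ring atom is a methylene carbon, and C9 and C3 each bear one hydrogen.

Which bonds have to change? Two new bonds are needed. C8-C9 forms at one end of the nitrone, and O7-C3 forms at the other. C9-C3 drops to a single bond, and C8-N5 drops to a single bond as well. In labelled form, the step is `COC(=O)C[N+:5](=[CH2:8])[O-:7].C1[CH:9]=[CH:3]1>>COC(=O)C[N:5]1[CH2:8][C@@H:9]2C[C@@H:3]2[O:7]1`.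

Where, then, is the fork? The bonds are the same on both routes. The paths differ by name: the exo path leads to `COC(=O)CN1C[C@@H]2C[C@@H]2O1`, and the endo path leads to `COC(=O)CN1C[C@H]2C[C@H]2O1`. These two drawings are mirror images, and the hand shown is arbitrary: each path gives both enantiomers. Each transition state holds a ring of five reacting atoms. What can be said, from structures alone, about which of the two has the lower barrier?

The forecaster pictured the ring methylene of cyclopropene over the nitrogen-oxygen unit in the endo approach. It reasoned that the three-membered ring would then lie close to the dipole. The forecaster expected a stabilising overlap there and a weak contact from hydrogen to oxygen. Against this, the ester-bearing arm on N5 would exact some cost. The forecaster judged that this arm could rotate away from the incoming ring. The exo approach should have neither the attraction nor the cost. The forecaster expected that the attraction would outweigh the cost, and that the endo path would have the lower barrier by a stated gap.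

Barriers are counted from the separated molecules; unless something else is named they are given in electronic energy, in the gas phase, at ωB97M-V/def2-TZVP//B3LYP-D3(BJ)/def2-SVP. The direction comes first: the blind forecast that the endo path would have the lower barrier does not hold: the barrier in electronic energy above the separated molecules at ωB97M-V/def2-TZVP//B3LYP-D3(BJ)/def2-SVP in the gas phase on the exo path, 3.4 kcal/mol, is lower than that on the endo path, 5.1 kcal/mol. The blind forecast of 1.5 kcal/mol for the gap by which the endo path would lie below the other, both barriers taken in electronic energy above the separated molecules at ωB97M-V/def2-TZVP//B3LYP-D3(BJ)/def2-SVP in the gas phase, came out 3.2 kcal/mol too large.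

What margin stands between the two paths, then? The barrier in electronic energy above the separated molecules at ωB97M-V/def2-TZVP//B3LYP-D3(BJ)/def2-SVP in the gas phase of the endo path lies 1.7 kcal/mol above that of the exo path. The exo path is favoured over the endo path, of the paths computed.

A sceptic now wants to see the two saddle points themselves. How far have the new bonds come in each? Bond orders are Wiberg bond orders in the IAO basis and charges are IAO charges, at B3LYP-D3(BJ)/def2-SVP. The optimised geometry has C8-C9 at 2.33 Å and O7-C3 at 2.25 Å at the exo transition state; at the exo transition state, C8-C9 and O7-C3 are about equally far along. Its rival has C8-C9 at 2.29 Å and O7-C3 at 2.23 Å at the endo transition state, and C8-C9 and O7-C3 are about equally far along at the endo transition state. Where do these structures stand along their paths? The transition state is early in both paths.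

What, measured at these two points, tells them apart? C8-C9 at the exo transition state, 2.33 Å, is longer than that bond at the endo transition state, 2.29 Å. And the other distance, along with the charges on the reacting atoms? The two paths are about the same in the O7-C3 distance, the charge on C8, the charge on O7, the charge on C9 and the charge on C3, all at the transition state.

Could the product side separate the paths? The reaction energy in electronic energy between the separate, relaxed molecules of the two sides at ωB97M-V/def2-TZVP//B3LYP-D3(BJ)/def2-SVP in the gas phase on the exo path, -61.6 kcal/mol, and that on the endo path, -61.6 kcal/mol, are about the same.

One question is left: how far does the gap hang on the method? The functional used for the geometries offers a second reading of both barriers, and the barrier in electronic energy above the separated molecules at B3LYP-D3(BJ)/def2-SVP in the gas phase on the exo path, -1.7 kcal/mol, is lower than that on the endo path, 0.9 kcal/mol.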